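`C[C:9](/[CH:1]=[CH:7]/C1CC1)=[N+:5]=[N-:8]`

A methyl group sits on C9 and a cyclopropyl group on C7 in the reaction as drawn: `C[C:9](/[CH:1]=[CH:7]/C1CC1)=[N+:5]=[N-:8]>>C[C:9]1=[CH:1][C@H:7](C2CC2)[N:8]=[N:5]1`

As drawn, from left to right, this step is a 1,5-electrocyclisation of a vinyldiazo compound to a 3H-pyrazole.

What is the molecule on the left? It is an open chain that carries a formal plus charge on N5 and a formal minus charge on N8. The diazo group runs from C9 through N5 to N8, and C9 is also bonded to C1 of the carbon-carbon double bond C7-C1.

What is the molecule on the right? It is a five-membered ring of three carbons and two nitrogens, and it has no formal charge.

Which bond is new? C7-N8 forms, joining the terminal nitrogen of the diazo group to the cyclopropyl-bearing end of the alkene, and this closes the ring.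

Which bonds are gone? No connection between two atoms is lost. C1-C9 rises to a double bond, while C7-C1 and C9-N5 each drop to a single bond.

What becomes of C7? It is a stereocentre on the right, drawn with one definite configuration.

Energies, geometries and harmonic frequencies alike come from B3LYP-D3(BJ)/def2-SVP, gas phase; the two reaction energies told here are taken between the reactant and the product, each at its lowest located minimum, as the product side's energy less the reactant side's; throughout this class one molecule becomes another; 298.15 K, every species an ideal gas at 1 atm; the entropy term means minus the temperature times the entropy of the product side less that of the reactant side, so lost entropy shows as a plus.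

The electronic reaction energy of this step, -7.1 kcal/mol, becomes -4.8 kcal/mol in free energy: the correction amounts to +2.3 kcal/mol.

The entropy term, taken alone, is +2.0 kcal/mol: the number of molecules does not change, so translation stays and most of rotation too; the remaining +0.3 kcal/mol of the correction comes from zero-point energy and thermal enthalpy.

For the 17,607 computed steps of whatever class in which one molecule becomes another, the largest with 26 non-hydrogen atoms, the median correction is +0.1 kcal/mol, four in five from -1.6 kcal/mol to +3.1 kcal/mol; without a class to go by, the rule by the count of molecules gives the estimate: the electronic reaction energy itself, with a margin of 3.0 kcal/mol.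

Within the class, over 99 counted steps, the correction has its median at +1.8 kcal/mol; +1.0 kcal/mol to +2.4 kcal/mol holds four of five; this step lies inside that range.

The class's own rule puts the reaction energy in free energy of a further step of the class at its electronic reaction energy plus 1.8 kcal/mol, margin 0.8 kcal/mol, the greatest distance from the median inside that range; at least four in five of the counted steps lie within it; the margins told here describe the correction's spread, not the reaction energy's accuracy.

Here the rule by the count of molecules leaves -7.1 kcal/mol as it stands, and the calculation gives -4.8 kcal/mol: a gap of 2.3 kcal/mol, inside that rule's margin of 3.0 kcal/mol.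

With the class's median instead, -7.1 kcal/mol plus 1.8 kcal/mol makes -5.3 kcal/mol, 0.5 kcal/mol away from the computed -4.8 kcal/mol, inside the class's margin of 0.8 kcal/mol; here the class's rule comes nearer. On the same geometries the more reliable ωB97M-V/def2-TZVP gives this step an electronic reaction energy of -15.6 kcal/mol.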